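In `CC[N+:3](=[CH2:9])[O-:6].C[N:1]=[CH2:7]>>CC[N:3]1[CH2:9][N:1](C)[CH2:7][O:6]1`, an ethyl group sits on N3, a methyl group sits on N1, and the two carbons that react, C9 and C7, are bare methylene ends with two hydrogens each. The step drawn here, read from left to right, is a 1,3-dipolar cycloaddition of a nitrone to an imine.

In the nitrone, N3 has three neighbours: the ethyl carbon, C9 through a double bond, and O6 through a single bond. The drawing puts a formal plus charge on N3 and a formal minus charge on O6, and the molecule as a whole is neutral. The imine has no formal charges. Its N1 has two neighbours, the methyl carbon and C7, and N1-C7 is drawn as a double bond.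

The reacting ends pair up across the two molecules: C9 of the nitrone meets N1 of the imine, and O6 of the nitrone meets C7 of the imine. Two bonds form. C9-N1 is a new bond, joining the methylene carbon of the nitrone to the imine nitrogen. O6-C7 is a new bond, joining the oxygen of the nitrone to the methylene carbon of the imine. C9-N3 drops to a single bond, and N1-C7 drops to a single bond. No group leaves, and the ethyl and methyl groups stay on their nitrogens.

The product `CC[N:3]1[CH2:9][N:1](C)[CH2:7][O:6]1` carries a new ring of five atoms, with no formal charges left on N3 or O6; C9 now stands between the two nitrogens, and C7 between N1 and O6.

Counted from the separated molecules: electronic energies, gas phase, geometries from B3LYP-D3(BJ)/def2-SVP throughout. The transition state computed for this step is the exo one; the endo one lies lower in energy. 10.6 kcal/mol at B3LYP-D3(BJ)/def2-SVP, 13.7 kcal/mol at ωB97M-V/def2-TZVP: this step's barrier moves by +3.1 kcal/mol between the two. Eight of ten of the 56 steps of its class computed alike show a move between +2.1 kcal/mol and +4.5 kcal/mol, with a median of +3.3 kcal/mol: this step lies inside that span. The barrier at B3LYP-D3(BJ)/def2-SVP with the class's median added came within 1.2 kcal/mol of the barrier at ωB97M-V/def2-TZVP in eight of ten or more of these steps: allow for as much on a next step of the class. For this step the sum is 13.9 kcal/mol and the barrier at ωB97M-V/def2-TZVP 13.7 kcal/mol: 0.2 kcal/mol apart, within the allowance; without the median added the miss is 3.1 kcal/mol; this step is itself among the 56 steps counted.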